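`C/[CH:1]=[CH:7]/[CH2:2][Si:5](F)(F)F>>C[C@H:1]([CH:7]=[CH2:2])[Si:5](F)(F)F`

`F[Si:5](F)(F)[CH2:2]/[CH:7]=[CH:1]/c1ccccc1>>F[Si:5](F)(F)[C@H:1](c1ccccc1)[CH:7]=[CH2:2]`

The two reactions shown share their class: either one, taken from left to right as drawn, is a 1,3-silyl shift of an allylsilane.

Same in both reactions: a three-carbon chain running C1, C7, C2, and a silicon atom, Si5, carrying three fluorines. Each reaction has one molecule on the left-hand side and one on the right-hand side, and the two are isomers. On the left-hand side of the methyl member and of the phenyl member alike, C1 and C7 share the double bond, and C2 is a methylene carbon holding Si5. On the right-hand side, C2 is a methylene end doubly bonded to C7, and C1 holds Si5. C1 is a stereocentre there, with one hydrogen and the configuration as drawn.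

Bond changes, told once for both: Si5-C1 forms, Si5-C2 breaks, C2-C7 rises to a double bond, and C7-C1 drops to a single bond.

The one change between the members is the group on C1: a methyl group in the methyl member, a phenyl ring in the phenyl member. On both sides that group sits directly on an atom whose bonds change. On the left-hand side, C7 and C2 stand between C1 and Si5. On the right-hand side, the group, Si5 and C7 are all bonded to C1.

What is compared throughout is the reaction energy at B3LYP-D3(BJ)/def2-SVP in the gas phase; one definition serves both members: right-hand side less left-hand side, taken between the reactant and the product, each at its lowest located minimum; the same structures, optimised at B3LYP-D3(BJ)/def2-SVP, are used for both kinds of energy, and the harmonic frequencies come from that level; a difference of 1.0 kcal/mol or less is too close to call; above that, the lower reaction energy is the more negative or less positive one; zero-point correction means adding, for each molecule, the energy that its harmonic vibrations keep at absolute zero.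

The methyl member has a reaction energy of 3.6 kcal/mol in electronic energy, the phenyl member one of 5.6 kcal/mol; the difference comes to 2.0 kcal/mol, and the lower value belongs to the methyl member.

In the zero-point-corrected energy the reaction energy of the methyl member is 3.8 kcal/mol and that of the phenyl member 5.4 kcal/mol; the two differ by 1.6 kcal/mol, with the methyl member the lower.

Run the phenyl member's reaction forwards and the methyl member's backwards, on paper: the energy of that exchange is the phenyl member's reaction energy less the methyl member's.

The methyl member's reaction energy shifts by +0.2 kcal/mol between electronic energy and the zero-point-corrected energy; the phenyl member's shifts by -0.2 kcal/mol; that takes the difference from +2.0 kcal/mol to +1.6 kcal/mol: a change of 0.4 kcal/mol.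

The count for this class covers 241 pairs built from 183 reactions: signs aside, the median is 0.2 kcal/mol for a reaction energy's shift and 0.2 kcal/mol for a difference's change, and 0.3 kcal/mol bounds the change in eight pairs out of ten; a lower member can be named in electronic energy in 133 pairs: in the zero-point-corrected energy the same member is lower in 120, the other in none, and the call is too close in 13; this pair is part of that count.

Given a further pair from this class, the difference in electronic energy is kept as the estimate in the zero-point-corrected energy, with 0.3 kcal/mol either way covering eight cases out of ten; of the 133 ranked pairs the ranking survives in 120; single reaction energies are shifted no more than differences in this class: 0.2 kcal/mol against 0.2 kcal/mol in the median; the counts compare one setting with the other and give no verdict on the harmonic treatment.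

Held against that rule, this pair's difference changes by 0.4 kcal/mol, outside the rule's 0.3 kcal/mol; the ranking is the same both times: the methyl member lies lower in electronic energy and in the zero-point-corrected energy.

How often such an estimate holds was counted on some computed cases of the class; for further cases it may hold less often.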